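Study notes on one step, forecast first and calculation second. The forecaster could see the drawn structures, the bonds that change, the level and the medium. It could see no computed number of any kind. The drawn step: `C/[N+:3]([CH2-:1])=[CH:5]/C.c1coc(C[C:8]#[CH:7])n1>>C[N:3]1[CH2:1][CH:7]=[C:8](Cc2ncco2)[C@H:5]1C`.

As drawn, from left to right, this step is a 1,3-dipolar cycloaddition of an azomethine ylide to an alkyne.

Partner A is `[CH2-:1]/[N+:3](C)=[CH:5]\C`, which bears C1, N3 and C5, and partner B is `[CH:7]#[C:8]Cc1ncco1`, which bears C7 and C8.

Reading the drawing for myself: C1 is a methylene end with a formal negative charge, and it sits on N3. N3 bears a methyl group and a formal positive charge, and it is doubly bonded to C5, which bears a methyl group of its own. In partner B, C7 is the terminal alkyne carbon and C8 carries a methylene bridge to an oxazole ring. Two bonds form, C1-C7 and C5-C8, so a ring of five atoms closes through N3. C5-N3 drops to a single bond and C8-C7 drops to a double bond.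

Now the forecaster's line of thought. The forecaster reasoned that a high-lying filled orbital on the ylide would feed the empty pi orbital of the alkyne. It reasoned that the unactivated alkyne would keep the barrier up. It judged that the intrinsic reactivity of the ylide would pull the other way. Two strong new bonds should replace an alkyne pi bond and the delocalised ylide, so the forecaster expected a strongly exothermic step. The transition state should then sit early, with both forming bonds long. The forecaster reasoned that C1 would be the open end of the ylide and the site of its highest electron density. It thought that C7 would be just as open at the end of the alkyne. It expected C1-C7 to be the shorter of the two forming bonds, and it expected C5-C8 to stay longer, since a methyl-bearing C5 would meet the substituted C8.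

Now the calculation. The optimised saddle point has a single imaginary frequency of 310i cm-1, and along the path the bonds change in one stage.

Next comes the height of the climb. Energies are given in electronic energy at ωB97M-V/def2-TZVP//B3LYP-D3(BJ)/def2-SVP in the gas phase and a barrier is counted from the complex of the two partners, unless something else is named. Level after level on the same structures (the saddle point and the minima on both sides, from B3LYP-D3(BJ)/def2-SVP), the barrier in electronic energy above the complex of the two partners in the gas phase reads 4.6 kcal/mol at B3LYP-D3(BJ)/def2-SVP, 5.9 kcal/mol at B3LYP-D3(BJ)/def2-TZVP, 6.2 kcal/mol at M06-2X/6-311+G(d,p), 6.9 kcal/mol at ωB97X-D/6-311+G(d,p) and 5.9 kcal/mol at ωB97M-V/def2-TZVP. The blind forecast of 13.0 kcal/mol for the barrier in electronic energy above the complex of the two partners at ωB97M-V/def2-TZVP//B3LYP-D3(BJ)/def2-SVP in the gas phase lies 7.1 kcal/mol over the calculated value.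

Across the whole step the calculation has a reaction energy of -81.1 kcal/mol at ωB97M-V/def2-TZVP//B3LYP-D3(BJ)/def2-SVP in the gas phase, in electronic energy, between the minima at the two ends of the path.

What does the climb consist of? For the cost of deforming each partner, the electronic distortion energy of partner B at B3LYP-D3(BJ)/def2-SVP in the gas phase, 7.4 kcal/mol, is larger than that of partner A, 6.2 kcal/mol. Against that stands an electronic interaction energy of -17.9 kcal/mol between the two distorted partners at the transition state at B3LYP-D3(BJ)/def2-SVP in the gas phase. Turning to the frontier orbitals, the gap from the HOMO of partner B to the LUMO of partner A at B3LYP-D3(BJ)/def2-SVP, 7.1 eV, is larger than the gap from the HOMO of partner A to the LUMO of partner B at B3LYP-D3(BJ)/def2-SVP, 3.8 eV.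

Then the geometry of the forming bonds at the saddle point, one at a time. The calculation has a C5-C8 distance of 2.53 Å at the transition state. The forecast of 2.50 Å for C5-C8 is 0.03 Å shorter than the calculated value and counts as a hit.

For the other forming bond, the optimised structure holds a C1-C7 distance of 2.46 Å. The forecast of 2.22 Å for C1-C7 is 0.24 Å shorter than the calculated value.

For scale, the product structure carries a C5-C8 distance of 1.52 Å at the product end of the path and a C1-C7 distance of 1.50 Å.

Lengths alone leave the electrons out, so bond orders and charges are next. The charges are IAO charges and the bond orders are of Wiberg's kind, in the IAO basis, at B3LYP-D3(BJ)/def2-SVP. The saddle point shows C5-C8 with a bond order of 0.20 at the transition state and C1-C7 with a bond order of 0.24. In partner A the two bonds to N3 show C5-N3 with a bond order of 1.33 and C1-N3 with a bond order of 1.33, and in partner B the triple bond shows C8-C7 with a bond order of 2.63. On charge, partner A has given up 0.16 e of charge at the transition state and partner B has taken up 0.16 e of charge at the transition state.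

Last question: where on the path does the saddle point sit? On the bond-order scale, C5-C8 has covered 18% of the way to its product bond order at the transition state and C1-C7 has covered 21% of the way to its product bond order. The two forming bonds have made 20% of their change in bond order on average, with a synchronicity of 0.93 at the transition state. At the transition state, C1-C7 and C5-C8 are about equally far along. The blind forecast that the transition state would be early holds: the transition state is early.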